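Take the left side of `CO[C:4]([O:6][C@@H:1](c1ccccn1)[CH:2]=[CH2:5])=[CH2:9]>>CO[C:4](=[O:6])[CH2:9][CH2:5]/[CH:2]=[CH:1]\c1ccccn1` as drawn. C1 carries a pyridine ring, bonded through the ring carbon next to the nitrogen, and it also holds O6 and the alkene carbon C2, whose partner C5 is a methylene end. O6 links C1 to C4. C4 carries a methoxy group and a double bond to C9, a second methylene end. On the right side, C4 has become the carbonyl carbon of a methyl ester, with O6 as its carbonyl oxygen, and the pyridine ring now stands on an alkene between C1 and C2.

So C9-C5 forms and O6-C1 breaks. In the drawing, C4-O6 and C1-C2 each rise to a double bond, while C9-C4 and C2-C5 each drop to a single bond. The atoms C1, O6, C4, C9, C5 and C2 make up a ring of six atoms, a chair at the saddle point.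

As drawn, from left to right, this step is a Claisen-type [3,3]-sigmatropic rearrangement of an allyl vinyl or allyl aryl ether, sulfide or amine.

How high is the climb to that saddle point? From which starting point is it counted, and how does the number move from one level of theory to another?

For the energies, here the level is ωB97M-V/def2-TZVP//B3LYP-D3(BJ)/def2-SVP in the gas phase, energies are told in electronic energy and a barrier is measured from the reactant at its lowest located minimum, save where something else is named. Counted this way, the step has a barrier that comes to 26.3 kcal/mol in electronic energy above the reactant at its lowest located minimum at ωB97M-V/def2-TZVP//B3LYP-D3(BJ)/def2-SVP in the gas phase.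

The path also begins at a minimum of its own, and that gives a second starting point. From it, the same saddle point stands at a barrier that comes to 16.5 kcal/mol in electronic energy above the minimum at the reactant end of the path at ωB97M-V/def2-TZVP//B3LYP-D3(BJ)/def2-SVP in the gas phase.

Now the level of theory. Level after level on the same structures (the saddle point and the minima on both sides, from B3LYP-D3(BJ)/def2-SVP), the barrier in electronic energy above the reactant at its lowest located minimum in the gas phase reads 19.2 kcal/mol at B3LYP-D3(BJ)/def2-SVP, 22.7 kcal/mol at PBE0-D3(BJ)/def2-SVP, 26.1 kcal/mol at ωB97X-D/def2-SVP and 26.3 kcal/mol at ωB97M-V/def2-TZVP. Taking the geometry's own level as the reference, going from B3LYP-D3(BJ)/def2-SVP to PBE0-D3(BJ)/def2-SVP//B3LYP-D3(BJ)/def2-SVP, in electronic energy in the gas phase, raises the barrier, counted from the reactant at its lowest located minimum, by 3.5 kcal/mol. With that same reference, going from B3LYP-D3(BJ)/def2-SVP to ωB97X-D/def2-SVP//B3LYP-D3(BJ)/def2-SVP, in electronic energy in the gas phase, raises the barrier, counted from the reactant at its lowest located minimum, by 6.9 kcal/mol.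

Where does the step lead? The path has a reaction energy of -47.7 kcal/mol in electronic energy between the minima at the two ends of the path at B3LYP-D3(BJ)/def2-SVP in the gas phase. It also has a reaction energy of -45.9 kcal/mol in electronic energy between the minima at the two ends of the path at ωB97M-V/def2-TZVP//B3LYP-D3(BJ)/def2-SVP in the gas phase.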